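Look at the two molecules as drawn before you think about any energy. In `CS(=O)(=O)[C:5]([CH:7]=[CH2:2])=[CH2:6]` a methylsulfonyl group sits on C5, an inner carbon of a four-carbon chain that runs C2, C7, C5, C6. Both ends of this chain, C2 and C6, are plain methylene carbons. In `O=[N+]([O-])[CH:8]=[CH2:1]` the nitro group sits on C8, and C1 is the methylene end of that double bond.

What has to happen to reach `CS(=O)(=O)[C:5]1=[CH:7][CH2:2][CH2:1][C@@H:8]([N+](=O)[O-])[CH2:6]1`? Two bonds form: C2-C1 is a new bond, and C6-C8 is a new bond. C2-C7 drops to a single bond, C5-C6 drops to a single bond, and C1-C8 drops to a single bond. C7-C5 rises to a double bond. The product is a six-membered carbon ring in which the carbon with the nitro group and the carbon with the sulfonyl group are linked through C6.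

And the saddle point? There the reacting atoms form a ring of six atoms, and its shape is endo. The saddle point and the minima on both sides were optimised at B3LYP-D3(BJ)/def2-SVP; every other level named below is a single point on those structures.

Now you can ask the questions that matter today. How high is the barrier at the level of the optimisation? What do the other two levels give for the same step? By how much does each differ from the geometry's own level?

A word on bookkeeping comes before any value: what follows is electronic energy at B3LYP-D3(BJ)/def2-SVP in the gas phase wherever nothing else is named, with each barrier counted from the separated molecules.

For this endo approach, the barrier in electronic energy above the separated molecules in the gas phase, always with the saddle point and the minima on both sides as optimised at B3LYP-D3(BJ)/def2-SVP, comes to 5.0 kcal/mol at B3LYP-D3(BJ)/def2-SVP, 10.0 kcal/mol at B3LYP-D3(BJ)/def2-TZVP and 12.0 kcal/mol at ωB97X-D/6-311+G(d,p).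

You also want to know where the product lies. At the geometry's own level the calculation finds a reaction energy in electronic energy between the separate, relaxed molecules of the two sides at B3LYP-D3(BJ)/def2-SVP in the gas phase that comes to -55.0 kcal/mol. Keeping the functional's name and changing the basis set, you get a reaction energy in electronic energy between the separate, relaxed molecules of the two sides at B3LYP-D3(BJ)/def2-TZVP//B3LYP-D3(BJ)/def2-SVP in the gas phase that comes to -46.9 kcal/mol. The third level yields a reaction energy in electronic energy between the separate, relaxed molecules of the two sides at ωB97X-D/6-311+G(d,p)//B3LYP-D3(BJ)/def2-SVP in the gas phase that comes to -57.3 kcal/mol.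

Now back to the barrier, and to the shifts against the level of the optimisation, in the same order. For the second level, going from B3LYP-D3(BJ)/def2-SVP to B3LYP-D3(BJ)/def2-TZVP//B3LYP-D3(BJ)/def2-SVP, in electronic energy in the gas phase, raises the barrier, counted from the separated molecules, by 5.0 kcal/mol. For the third level, going from B3LYP-D3(BJ)/def2-SVP to ωB97X-D/6-311+G(d,p)//B3LYP-D3(BJ)/def2-SVP, in electronic energy in the gas phase, raises the barrier, counted from the separated molecules, by 7.0 kcal/mol.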